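A: Start from the drawings. The hydroxy member is `N[c:8]1[cH:4][n:2][nH][c:1]1O`, the amino member is `N[c:8]1[cH:4][n:2][nH][c:1]1N`. Both are five-membered rings with two adjacent nitrogens, and both carry an amino group on C8.

B: And the group that varies?

A: It stands on C1, a hydroxy group in one case and an amino group in the other. C1 is one end of the new bond. C1-N2 forms across the ring, as in `N[c:8]1[cH:4][n:2][nH][c:1]1O>>N[C:8]1=[CH:4][N:2]2N[C:1]21O`.

B: That closes a ring of three atoms, made of C1, N2 and the nitrogen that bears hydrogen. What would one say from the structures alone?

A: The forecaster reasoned that the amino group on the ring carbon would donate more strongly into the planar ring than the hydroxy group. It reasoned that this extra stabilization of the reactant would be given up as the carbon pyramidalizes. The hydroxy group was expected to give up less on the way, and its inductive pull should make the carbon a more willing partner for the lone pair of the incoming nitrogen. The forecaster thought that donation on the product side would offset this only in part. The gap between the two was expected to be of limited size.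

B: Then we need energies. What is the convention?

A: For what comes next, energies are given in electronic energy at ωB97M-V/def2-TZVP//B3LYP-D3(BJ)/def2-SVP in the gas phase, unless something else is named, and a barrier is counted from the minimum at the reactant end of the path.

B: Which member has the cheaper climb?

A: On the order of the two, the blind forecast that the hydroxy member would have the lower barrier does not hold: the barrier in electronic energy above the minimum at the reactant end of the path at ωB97M-V/def2-TZVP//B3LYP-D3(BJ)/def2-SVP in the gas phase for the amino member, 90.9 kcal/mol, is lower than that for the hydroxy member, 97.9 kcal/mol.

B: And the distance between them?

A: The calculation gives a plain answer: the barrier in electronic energy above the minimum at the reactant end of the path at ωB97M-V/def2-TZVP//B3LYP-D3(BJ)/def2-SVP in the gas phase of the hydroxy member lies 7.0 kcal/mol above that of the amino member.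

B: Now the transition states. The change sits on C1. What charge does that atom carry there?

A: A word on definitions: bond orders are Wiberg bond orders in the IAO basis and charges are IAO charges, at B3LYP-D3(BJ)/def2-SVP. For that atom the calculation finds that the charge on C1 at the transition state of the amino member, 0.35 e, is more negative than that at the transition state of the hydroxy member, 0.46 e.

B: What about the C1-N2 bond itself, and N2?

A: There the calculation finds that the two members are about the same in the share of its change in bond order that C1-N2 has made and the charge on N2, all at the transition state.

B: Where on the path does the saddle point lie?

A: By the calculation, the transition state is early in both members.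

B: And where does the step end?

A: For the two end points the calculation finds that the reaction energy in electronic energy between the minima at the two ends of the path at ωB97M-V/def2-TZVP//B3LYP-D3(BJ)/def2-SVP in the gas phase for the amino member, 72.4 kcal/mol, and that for the hydroxy member, 72.4 kcal/mol, are about the same.

B: Does the geometry's own level give barriers too?

A: It does, namely a 102.5 kcal/mol barrier in electronic energy above the minimum at the reactant end of the path at B3LYP-D3(BJ)/def2-SVP in the gas phase for the hydroxy member. Beside it stands a 94.7 kcal/mol barrier in electronic energy above the minimum at the reactant end of the path at B3LYP-D3(BJ)/def2-SVP in the gas phase for the amino member.

B: That leaves the size of the gap.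

A: On the gap between the barriers, the blind forecast of 2.5 kcal/mol for the gap by which the hydroxy member would lie below the other, both barriers taken in electronic energy above the minimum at the reactant end of the path at ωB97M-V/def2-TZVP//B3LYP-D3(BJ)/def2-SVP in the gas phase, came out 9.5 kcal/mol too large.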